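Which bonds have to be made in `c1ccc([C:2]#[N+:3][CH2-:5])cc1.C/[CH:9]=[CH:4]\OC(F)(F)F>>C[C@H:9]1[C:2](c2ccccc2)=[N:3][CH2:5][C@H:4]1OC(F)(F)F`? Two, C2-C9 and C5-C4, and none is broken outright, while the C9-C4 double bond of the alkene drops to a single bond. As drawn, from left to right, this step is a 1,3-dipolar cycloaddition of a nitrile ylide to an alkene. Now look at what sits at each reacting atom. What does the nitrile ylide bring? It is a chain of three heavy atoms, C2, N3 and C5. C2 carries the phenyl ring and is triply bonded to N3, N3 bears the formal positive charge, and C5 is a methylene end with the formal negative charge. And the alkene? C9 carries a methyl group and one hydrogen. C4 carries one hydrogen and the oxygen of a trifluoromethoxy group, and you see that oxygen and the methyl group drawn cis across the double bond. Which end meets which? The phenyl-bearing C2 bonds to the methyl-bearing C9, and the methylene carbon C5 bonds to C4, the carbon that holds the oxygen. What is new in the product? You now have a neutral five-membered ring containing nitrogen, closed through those two new bonds. The carbon-nitrogen triple bond has become a double bond inside that ring, the formal charges are gone, and C9 and C4 are now stereocentres. Both barriers are electronic energies in the gas phase, counted from the separated molecules, on geometries from B3LYP-D3(BJ)/def2-SVP. The barrier of this step: 12.8 kcal/mol at B3LYP/def2-SVP; 4.7 kcal/mol at B3LYP-D3(BJ)/def2-SVP; the move, -8.1 kcal/mol. In its class 250 steps are computed alike, median move -7.2 kcal/mol; eight of ten are found in the span from -8.7 kcal/mol to -6.1 kcal/mol: this step lies inside that span. The B3LYP-D3(BJ)/def2-SVP barrier of a next step computed alike is estimated from its B3LYP/def2-SVP barrier by adding the class's median, and 1.5 kcal/mol is the allowance: no fewer than eight of ten counted steps lay within the allowance. This step's own barriers, 12.8 kcal/mol at B3LYP/def2-SVP and 4.7 kcal/mol at B3LYP-D3(BJ)/def2-SVP, differ by 8.1 kcal/mol; after the median is added the sum, 5.6 kcal/mol, stands 0.9 kcal/mol away, within the allowance. None of the 250 steps counted is this step.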